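Which bonds have to be made and which broken in `CCO[C:9](/[CH:6]=[N:1]/C)=[N+:8]=[N-:7]>>CCO[c:9]1[cH:6][n:1](C)[n:7][n:8]1`? As drawn, from left to right, this step is a ring closure of an alpha-diazoimine to a 1,2,3-triazole. Start with the one new bond: N1-N7 forms, joining the imine nitrogen to the terminal nitrogen of the diazo group. Does any bond break outright? None does, as drawn. What you have on the left is an open chain: C9 carries the diazo group, with a formal positive charge on N8 and a formal negative charge on N7, and the imine nitrogen N1 stands at the other end. What happens to the bonds along that chain? In a Kekulé drawing of the product, C6-C9 rises to a double bond, and N1-C6 and N8-C9 each drop to a single bond. And the right side? It is a neutral five-membered ring of C9, C6, N1, N7 and N8, with both formal charges gone. An ethoxy group sits on C9, a methyl group on N1, and one hydrogen on C6. Everything here is at B3LYP-D3(BJ)/def2-SVP in the gas phase, the geometries and harmonic frequencies too; the class is one in which one molecule becomes another; a reaction energy here is the product side's energy less the reactant side's, taken between the reactant and the product, each at its lowest located minimum. This step has an electronic reaction energy of -32.2 kcal/mol; with zero-point energy it stands at -29.4 kcal/mol: a correction of +2.8 kcal/mol. Zero-point energy is what vibrations hold even at absolute zero; no molecule is gained or lost here, so the correction reflects stiffer or softer vibrations, not more or fewer of them. Taking every class together, over 14,077 computed steps in which one molecule becomes another, none larger than 26 non-hydrogen atoms, the correction has a median of 0.0 kcal/mol, and four in five lie between -0.9 kcal/mol and +1.8 kcal/mol; so a step of no known class is estimated by its electronic reaction energy unchanged, with 1.8 kcal/mol as the margin. Set apart as this class, 92 counted steps show a median correction of +2.1 kcal/mol, with +1.8 kcal/mol to +2.5 kcal/mol for four in five; this step lies over that range. The finer rule puts the reaction energy with zero-point energy of a further step of the class at its electronic reaction energy plus 2.1 kcal/mol, margin 0.4 kcal/mol, that range's farthest reach from its median; it is the correction's spread that the margin measures: how accurate the reaction energy is at this level is another matter. On this step the coarser rule adds nothing: -32.2 kcal/mol against -29.4 kcal/mol computed, 2.8 kcal/mol apart, outside the coarser rule's margin of 1.8 kcal/mol. With the class known, -32.2 kcal/mol plus 2.1 kcal/mol comes to -30.1 kcal/mol, which leaves 0.7 kcal/mol to the computed -29.4 kcal/mol, outside the class's margin of 0.4 kcal/mol; the nearer estimate is the class's.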